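Two bonds have to be made in `C[N+:9](=[CH2:4])[CH2-:8].CCC/[CH:5]=[CH:2]\C>>CCC[C@H:5]1[CH2:8][N:9](C)[CH2:4][C@H:2]1C`, namely C4-C2 and C8-C5, and no bond is drawn as breaking. The step drawn here, read from left to right, is a 1,3-dipolar cycloaddition of an azomethine ylide to an alkene.

The partners on the left can be read atom by atom. In `C[N+:9](=[CH2:4])[CH2-:8]` the nitrogen N9 carries a methyl group and the formal positive charge; it is double-bonded to C4, a methylene end, and single-bonded to C8, a methylene carbon with the formal negative charge. In `CCC/[CH:5]=[CH:2]\C` the double bond joins C5, which bears a propyl group, to C2, which bears a methyl group, and these two groups stand cis as drawn. Neither C2 nor C5 carries a formal charge.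

On the right, in `CCC[C@H:5]1[CH2:8][N:9](C)[CH2:4][C@H:2]1C`, N9 is joined by single bonds to C4, to C8 and to its methyl group, and it carries no formal charge. C2 and C5 are joined to each other by a single bond, so a ring of five atoms has closed, running N9, C4, C2, C5, C8. The methyl-bearing carbon C2 now stands next to C4, and the propyl-bearing carbon C5 stands next to C8. The drawing also shows two changes of bond type: C4-N9 drops to a single bond, and C2-C5 drops to a single bond. The path discussed here passes through an exo transition state, with the methyl group on C2 as the reference group.

Energies and bond orders now enter the discussion, and both need their terms. Unless something else is named, an energy here is an electronic energy at B3LYP-D3(BJ)/def2-SVP in the gas phase and a barrier is counted from the complex of the two partners. The bond orders are of Wiberg's kind, in the IAO basis and the charges are IAO charges.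

The atoms to watch on the climb are C4, C2, C5 and C8. At 26% of the stretch of the path in which the bonds change, the electronic energy at B3LYP-D3(BJ)/def2-SVP in the gas phase is 2.3 kcal/mol above the complex of the two partners, with C4-C2 at 2.55 Å (bond order 0.19), C8-C5 at 2.60 Å (0.19).

Where does the transition state lie? 31% of the stretch of the path in which the bonds change lies before the transition state.

How high does it stand? The calculation gives a barrier that comes to 2.4 kcal/mol above the complex of the two partners, in electronic energy at B3LYP-D3(BJ)/def2-SVP in the gas phase. Beside it stands a barrier that comes to 4.1 kcal/mol above the complex of the two partners, in electronic energy at ωB97M-V/def2-TZVP//B3LYP-D3(BJ)/def2-SVP in the gas phase.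

How far have the two forming bonds come at the transition state? At the transition state the two forming bonds stand, on average, at 22% of their change in bond order; under 40% counts as early and over 60% as late, so it is early; the per cent of the stretch measures something else, the place on the way. The path runs in one stage.

On the descent, C4-C2 and C8-C5 are again the bonds to read. At 73% of the stretch of the path in which the bonds change, the electronic energy at B3LYP-D3(BJ)/def2-SVP in the gas phase is 18.8 kcal/mol below the complex of the two partners, with C4-C2 at 1.97 Å (bond order 0.76), C8-C5 at 2.05 Å (0.74). The path goes on beyond the point at 73% of that stretch: the energy there is still 41.3 kcal/mol above the minimum at the product end of the path. The step carries a reaction energy that comes to -60.1 kcal/mol between the minima at the two ends of the path, in electronic energy at B3LYP-D3(BJ)/def2-SVP in the gas phase.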